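The forecaster could see the structures and the bonds that change, and it could see no number from any calculation. The reaction as drawn is `[c:4]1([Cl:8])cc2c(c(c(cn2CC)-c2nc(N)sc2)=O)cc1N1CCCC1.[c:3]1(ccc(F)cc1)[O-:2]>>c1(N2CCCC2)[c:4](cc2n(cc(-c3csc(N)n3)c(c2c1)=O)CC)[O:2][c:3]1ccc(cc1)F.[Cl-:8]`.

As drawn, the step is an attack by an anion on a halogen-bearing aromatic carbon.

In the drawing, C4 of the substrate bears the chlorine and O2 of the 4-fluorophenoxide bears the negative formal charge. C4-O2 forms and C4-Cl8 breaks.

What help should the ring give the attacking oxygen? The forecaster thought the ketone para to C4 could take up negative charge as an enolate. It reasoned that the ring would be only moderately activated with no nitro or cyano group present. The forecaster argued that the pyrrolidine nitrogen next to C4 would act as a strong donor and would raise the barrier. The forecaster judged the 4-fluorophenoxide a stabilized and delocalized oxygen anion.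

How high should the barrier be? The forecaster assumed that ion-dipole attraction would stabilize the two partners in contact. It reasoned that charge would have to move from a compact oxygen into the ring. The forecaster inferred one figure for the barrier from this.

What should the transition state look like? The forecaster judged chloride a good leaving group. It pictured a single concerted transition state with bond making and bond breaking fairly balanced. C4-O2 should be well formed yet long there, and C4-Cl8 should be moderately stretched.

What does the calculation say of the barrier? The scale is gas-phase electronic energy, from the partners' complex, if nothing else is said. Both energies and geometries were taken from a neural network potential, OrbMol v2. For this step the calculation arrives at a barrier that comes to 17.8 kcal/mol. The blind forecast of 25.0 kcal/mol for the barrier proved 7.2 kcal/mol too high. Across the whole step there is a reaction energy that comes to -18.0 kcal/mol between the path's two minima, with the products together as one complex. The barrier rests on one initial conformer.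

What do the bonds around the reacting oxygen and carbon look like at the saddle point? GFN2-xTB provided the Wiberg bond orders and the charges. The computed structure carries a bond order of 0.48 for C4-O2 in the transition state, a bond order of 0.89 for C4-Cl8 and a bond order of 1.19 for C3-O2. Bond making is further ahead of bond breaking than in the forecaster's fairly balanced picture.

How long is the new bond? The optimised structures place C4-O2 at 1.38 Å at the product end of the path and C4-O2 at 1.78 Å in the transition state. The forecast of 1.85 Å for C4-O2 proved 0.07 Å too long.

And how long is the bond to chlorine? The computed structures have C4-Cl8 of length 1.73 Å in the path's first minimum and C4-Cl8 at 1.80 Å at the transition state. The guess of 2.10 Å for C4-Cl8 turned out 0.30 Å too long. The potential approximates ωB97M-V with def2-TZVPD. The energy of the saddle point was lowered by three tenths of a kcal/mol, to agree with DFT on steps of this kind.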